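Start with what stands around the reacting atoms in `O=[N+]([O-])c1ccc([N:5]=[N+:4]=[N-:1])cc1.CS(=O)(=O)[C:9]#[N:8]>>CS(=O)(=O)[c:9]1[n:5](-c2ccc([N+](=O)[O-])cc2)[n:4][n:1][n:8]1`. N5 carries a benzene ring, and that ring bears a nitro group para to N5. N4 stands between N5 and the terminal nitrogen N1, in a chain of three nitrogens. C9 is bonded to the sulfur of a methylsulfonyl group and is joined by a triple bond to N8, which bears nothing else. Partner A is `[N-:1]=[N+:4]=[N:5]c1ccc([N+](=O)[O-])cc1`, which bears N1, N4 and N5, and partner B is `CS(=O)(=O)[C:9]#[N:8]`, which bears N8 and C9. The step drawn here, read from left to right, is a 1,3-dipolar cycloaddition of an organic azide to a nitrile.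

Which bonds have to change? Two bonds form, N5-C9 and N1-N8, and no bond is drawn as breaking. Each new link takes one atom from each molecule: N5 and N1 from the nitrogen chain, C9 and N8 from the triple bond. The product holds a five-membered ring of four nitrogens and one carbon, with the methylsulfonyl group on that carbon and the benzene ring on a nitrogen next to it. The drawing leaves several things open. What do the new bonds look like at the saddle point? Which partner gives electrons? What does it cost to bend each partner into shape, and how high is the barrier?

Take the geometry. Two distances describe the saddle point, one for each new bond. The saddle point, with a single imaginary frequency of 407i cm-1, has N5-C9 at 1.89 Å and N1-N8 at 2.17 Å at the transition state. The closed ring has N5-C9 measuring 1.36 Å at the product end of the path and N1-N8 measuring 1.35 Å.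

Bond orders come next, and by bond order is meant the Wiberg bond order in the IAO basis, by charge the IAO charge, at B3LYP-D3(BJ)/def2-SVP. How far has each new bond come at the saddle point? N5-C9 stands at 34% of its change in bond order at the transition state, and N1-N8 stands at 24% of its change in bond order. The two forming bonds have made 29% of their change in bond order on average, and the saddle point is early. Along the path the bonds change in one stage, with a synchronicity of 0.82 at the transition state. Inside the partners, the saddle point has N4-N1 with a bond order of 2.19 at the transition state and C9-N8 with a bond order of 2.47.

Which partner gives electrons? Partner A has given up 0.14 e of charge at the transition state, and partner B has taken up 0.14 e of charge at the transition state. Among the frontier orbitals, the gap from the HOMO of partner B to the LUMO of partner A at B3LYP-D3(BJ)/def2-SVP, 6.5 eV, is larger than the gap from the HOMO of partner A to the LUMO of partner B at B3LYP-D3(BJ)/def2-SVP, 5.8 eV.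

What does it cost to bend each partner into shape? For the energies, barriers are counted from the separated molecules; unless something else is named they are given in free energy (harmonic, 1 M), in the gas phase, at PBE0-D3(BJ)/def2-TZVP//B3LYP-D3(BJ)/def2-SVP. The electronic distortion energy of partner A at B3LYP-D3(BJ)/def2-SVP in the gas phase, 20.7 kcal/mol, is larger than that of partner B, 8.3 kcal/mol. The two bent partners then meet with an electronic interaction energy of -18.9 kcal/mol between the two distorted partners at the transition state at B3LYP-D3(BJ)/def2-SVP in the gas phase.

How high is the climb from the separated molecules? The calculation gives a barrier in free energy (harmonic, 1 M) above the separated molecules at PBE0-D3(BJ)/def2-TZVP//B3LYP-D3(BJ)/def2-SVP in the gas phase that comes to 27.6 kcal/mol. Where does the step end? It closes with a reaction energy of -22.7 kcal/mol in free energy (harmonic, 1 M) between the separate, relaxed molecules of the two sides at PBE0-D3(BJ)/def2-TZVP//B3LYP-D3(BJ)/def2-SVP in the gas phase. For steps of this kind the more reliable ωB97M-V/def2-TZVP puts the reaction energy about 3 kcal/mol higher than PBE0-D3(BJ)/def2-TZVP does, which would make it about -20 kcal/mol in free energy for this step.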